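`CC(C)(C)[C:5]1=[CH:7][C@H:4](C)[S:8](=O)(=O)[CH2:2]1`

What does the group on C5 do to the loss of sulfur dioxide from a five-membered ring? The tert-butyl member is drawn as `CC(C)(C)[C:5]1=[CH:7][C@H:4](C)[S:8](=O)(=O)[CH2:2]1>>CC(C)(C)[C:5](/[CH:7]=[CH:4]/C)=[CH2:2].O=[S:8]=O`. Its partner, the trimethylsiloxy member, starts from `C[C@@H:4]1[CH:7]=[C:5](O[Si](C)(C)C)[CH2:2][S:8]1(=O)=O` and differs in that one group. In both rings S8 is bonded to C4 and C2, C4 to C7, and C2 to C5, while C5 carries the group and is double-bonded to C7. Two bonds break, C4-S8 and C2-S8, and the open chain that remains is a diene, `[CH2:2]=[C:5](/[CH:7]=[CH:4]/C)C(C)(C)C` for the tert-butyl member. In the drawn product C5-C2 and C4-C7 each rise to a double bond, and C7-C5 drops to a single bond. The varied group stands on an atom that keeps all its neighbours, next to C2, which loses its bond to S8, and two bonds from C4, which loses the other. Does this one change reach the barrier, and what does it do at the transition state?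

For the energies, unless something else is named, barriers are counted from the reactant at its lowest located minimum and given in electronic energy, in the gas phase, at ωB97M-V/def2-TZVP//B3LYP-D3(BJ)/def2-SVP. In the calculation, going from the trimethylsiloxy member to the tert-butyl member raises the barrier in electronic energy above the reactant at its lowest located minimum at ωB97M-V/def2-TZVP//B3LYP-D3(BJ)/def2-SVP in the gas phase by 5.0 kcal/mol, from 29.4 kcal/mol to 34.4 kcal/mol. With the method of the geometries themselves, the barrier in electronic energy above the reactant at its lowest located minimum at B3LYP-D3(BJ)/def2-SVP in the gas phase for the trimethylsiloxy member, 15.1 kcal/mol, is lower than that for the tert-butyl member, 20.5 kcal/mol.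

How do the two transition states compare? For their bonds and atoms, the bond orders are of Wiberg's kind, in the IAO basis and the charges are IAO charges, at B3LYP-D3(BJ)/def2-SVP. Where on the path does each stand? The transition state is central in both members. C2-S8 is the breaking bond beside the changed group, and C4-S8 is its counterpart across the ring. Which of them has come further in the trimethylsiloxy member? At the transition state of the trimethylsiloxy member, C4-S8 is further along than C2-S8. How far have the two come on average in each member? The mean share of their change in bond order that the two breaking bonds have made at the transition state of the trimethylsiloxy member, 47%, is smaller than that at the transition state of the tert-butyl member, 53%. And how evenly do they change? The synchronicity at the transition state of the tert-butyl member, 0.83, is larger than that at the transition state of the trimethylsiloxy member, 0.72.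

Now the end of the step, with the diene and sulfur dioxide apart. The reaction energy in electronic energy between the separate, relaxed molecules of the two sides at ωB97M-V/def2-TZVP//B3LYP-D3(BJ)/def2-SVP in the gas phase for the tert-butyl member, 21.6 kcal/mol, is higher than that for the trimethylsiloxy member, 16.6 kcal/mol. Back at the transition state, the reacting atoms come next: the two members are about the same in the charge on C4 and the charge on S8, all at the transition state. What remains is C2, the carbon beside the changed group: the charge on C2 at the transition state of the trimethylsiloxy member, -0.41 e, is more negative than that at the transition state of the tert-butyl member, -0.37 e. Does the barrier go along with the charge on C2 at the transition state? In this pair the lower barrier in electronic energy above the reactant at its lowest located minimum at ωB97M-V/def2-TZVP//B3LYP-D3(BJ)/def2-SVP in the gas phase goes with the more negative charge on C2 at the transition state.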